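Picture what the forecaster had on the desk. It had the drawn reaction, `C[C:6](C)=[N:9][CH:8]=[C:1]=N>>[H]/N=[C:1]1\[CH:8]=[N:9][C:6]1(C)C`, the list of bonds that change, and the name of the method. It had no energy, no distance and no bond order from any calculation.

What can you read off the drawing yourself? The reactant `C[C:6](C)=[N:9][CH:8]=[C:1]=N` is an open chain, and C6, N9, C8 and C1 stand in a row. C6 carries two methyl groups. C1 carries the terminal imino nitrogen. In the product `[H]/N=[C:1]1\[CH:8]=[N:9][C:6]1(C)C` the same four atoms make a ring. C6-C1 forms, and nothing breaks. C6-N9 drops to a single bond. C8-N9 rises to a double bond. C8-C1 drops to a single bond.

How did the forecaster get from there to its guesses? The forecaster pictured a four-electron ring closure in which the two ends of the chain approach while they twist. It reasoned that the closure should be costly, since the conjugation of the open chain would be given up while a small ring is built. The forecaster thought the two methyl groups on C6 would help the chain toward closure, and it thought they would also get in the way of the approach. The forecaster concluded that the barrier should lie somewhat below that of a plain hydrocarbon diene closure. On the position, the forecaster assumed that the step would cost energy overall. It inferred that the saddle point should then lie toward the product side, with the forming bond expected to be already fairly short.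

Now the calculation. One note on the bookkeeping: charges are IAO charges and bond orders are Wiberg bond orders in the IAO basis, at B3LYP-D3(BJ)/def2-SVP. How does the path look? Here the path has a single stage. At the top of it the calculation gives C6-C1 measuring 2.15 Å at the transition state, with a bond order of 0.41 for C6-C1. For reference, the finished bond shows up as C6-C1 measuring 1.54 Å at the product end of the path. The other ring bonds come out with a bond order of 1.32 for C8-C1 at the transition state, a bond order of 1.52 for C8-N9 and a bond order of 1.32 for C6-N9. How far along is the new bond? By the calculation, C6-C1 has made 41% of its change in bond order.

Then the energies, and a word on the convention: what follows is electronic energy at ωB97M-V/def2-TZVP on geometries from B3LYP-D3(BJ)/def2-SVP in the gas phase wherever nothing else is named, with each barrier counted from the minimum at the reactant end of the path. For the climb the calculation gives a barrier of 38.9 kcal/mol in electronic energy above the minimum at the reactant end of the path at ωB97M-V/def2-TZVP//B3LYP-D3(BJ)/def2-SVP in the gas phase. Across the whole step it gives a reaction energy of -4.3 kcal/mol in electronic energy between the minima at the two ends of the path at ωB97M-V/def2-TZVP//B3LYP-D3(BJ)/def2-SVP in the gas phase. So at this level, the forecaster's assumption that the step would cost energy overall does not hold.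

Now go through the guesses one at a time. On the distance: the blind forecast of 2.08 Å for C6-C1 at the transition state came out 0.07 Å too short, which counts as a hit. On where the saddle point sits: the blind forecast that the transition state would be late does not hold: the saddle point is central. On the height: the blind forecast of 33.0 kcal/mol for the barrier in electronic energy above the minimum at the reactant end of the path at ωB97M-V/def2-TZVP//B3LYP-D3(BJ)/def2-SVP in the gas phase came out 5.9 kcal/mol too low.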